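On seeing the two structures, the forecaster thought of a ring closure in which both partners join at two points in the same step. What is there to read off the drawings? Partner A is `C=CC[N+:5](=[CH2:4])[O-:8]`, which bears C4, N5 and O8, and partner B is `[CH:6]#[C:2]c1cccnc1`, which bears C2 and C6. The whole change is `C=CC[N+:5](=[CH2:4])[O-:8].c1cncc([C:2]#[CH:6])c1>>C=CC[N:5]1[CH2:4][C:2](c2cccnc2)=[CH:6][O:8]1`. C4 is a methylene carbon doubly bonded to N5, N5 carries a formal positive charge and the allyl chain, and O8 carries the formal negative charge. In the other molecule C2 bears the pyridyl ring and C6 bears a hydrogen. C4-C2 forms and O8-C6 forms, so a ring of five atoms appears in `C=CCN1CC(c2cccnc2)=CO1`.

How did the reasoning go on from there? The forecaster reasoned that the methylene carbon C4 should be open, and mistook it for the nucleophilic end, which in a nitrone such as partner A is the oxygen. It thought that the allyl chain on N5 would stay a spectator. The forecaster judged that the pyridyl ring would help the triple bond to accept electron density, but it thought that this help would be weaker than that of an ester or cyano group. The forecaster argued that alkynes should be poorer partners than alkenes for this kind of addition. It reasoned that aligning two rigid molecules would still cost free energy above the complex. From these thoughts the forecaster inferred its value for the barrier. For the geometry, the forecaster expected the carbon-carbon contact to be somewhat closer than the carbon-oxygen contact, since it pictured C4 leading and O8 following. It expected both contacts to be still long, and the saddle point was guessed to be central.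

What has to be known before anything else? The geometry of the saddle point, where the reacting atoms form a ring of five atoms. For the carbon-carbon contact the optimised structure has C4-C2 measuring 2.25 Å at the transition state. The forecast of 2.20 Å for C4-C2 is 0.05 Å shorter than the calculated value and counts as a hit. And the contact through oxygen? Here the same structure has O8-C6 measuring 2.02 Å. On this distance, the forecast of 2.32 Å for O8-C6 is 0.30 Å longer than the calculated value. The guess that the carbon-carbon contact would be the closer of the two does not hold. To see what these distances are heading for, one needs the ring as it stands once closed: it shows C4-C2 measuring 1.51 Å at the product end of the path and O8-C6 measuring 1.35 Å.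

A distance alone does not say how much bond is there. That needs a measure of bonding, and the measure has to be named: bond orders are Wiberg bond orders in the IAO basis and charges are IAO charges, at B3LYP-D3(BJ)/def2-SVP. By it the saddle point has C4-C2 with a bond order of 0.31 at the transition state and O8-C6 with a bond order of 0.36. What of the bonds that give way? The calculation finds C2-C6 with a bond order of 2.43, and within partner A C4-N5 with a bond order of 1.42 and N5-O8 with a bond order of 1.21. Does one of the two contacts run away from the other? O8-C6 and C4-C2 are about equally far along at the transition state, with a synchronicity of 0.99 at the transition state. Along the whole path, along the path C4-C2 and O8-C6 change together. Does charge pass between the molecules? At this point partner A has given up 0.07 e of charge at the transition state.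

How much of the change has been made by then? On average the two forming bonds stand at 31% of their change in bond order at the transition state. Now the place of the saddle point on the path: the blind forecast that the transition state would be central does not hold: the saddle point is early.

What remains is the height. Before an energy means anything, its convention must be fixed: barriers are counted from the complex of the two partners; unless something else is named they are given in free energy (low modes after Grimme, 1 M), in the gas phase, at ωB97M-V/def2-TZVP//B3LYP-D3(BJ)/def2-SVP. What does bending the two molecules into shape cost? The electronic distortion energy of partner A at B3LYP-D3(BJ)/def2-SVP in the gas phase, 11.9 kcal/mol, is larger than that of partner B, 10.8 kcal/mol. Against this stands an electronic interaction energy of -14.6 kcal/mol between the two distorted partners at the transition state at B3LYP-D3(BJ)/def2-SVP in the gas phase. How firmly does the value depend on the method? On the geometries optimised at B3LYP-D3(BJ)/def2-SVP, the saddle point's and those of the minima on both sides, the barrier in free energy (low modes after Grimme, 1 M) above the complex of the two partners in the gas phase comes to 17.6 kcal/mol at B3LYP-D3(BJ)/def2-SVP, 20.9 kcal/mol at B3LYP/6-31G(d), 21.3 kcal/mol at ωB97X-D/6-311+G(d,p), 19.4 kcal/mol at ωB97X-D/def2-SVP and 20.6 kcal/mol at ωB97M-V/def2-TZVP. Where does the path end? The closed ring comes with a reaction energy of -40.0 kcal/mol in free energy (low modes after Grimme, 1 M) between the minima at the two ends of the path at ωB97M-V/def2-TZVP//B3LYP-D3(BJ)/def2-SVP in the gas phase. The height to be judged is a barrier of 20.6 kcal/mol in free energy (low modes after Grimme, 1 M) above the complex of the two partners at ωB97M-V/def2-TZVP//B3LYP-D3(BJ)/def2-SVP in the gas phase. The blind forecast of 21.0 kcal/mol for the barrier in free energy (low modes after Grimme, 1 M) above the complex of the two partners at ωB97M-V/def2-TZVP//B3LYP-D3(BJ)/def2-SVP in the gas phase lies 0.4 kcal/mol over the calculated value and counts as a hit.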